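`Fc1ccc([C:1]2=[C:4](Cl)[C:10](=[O:8])[C:3](=[O:7])[O:6]2)cc1>>[O+:7]#[C-:3].Fc1ccc([C:1](=[O:6])[C:4](Cl)=[C:10]=[O:8])cc1`

`CC(=O)N(C)[C:1]1=[C:4](Cl)[C:10](=[O:8])[C:3](=[O:7])[O:6]1>>CC(=O)N(C)[C:1]([C:4](Cl)=[C:10]=[O:8])=[O:6].[C-:3]#[O+:7]`

Each of the two reactions drawn here, read from left to right, is a loss of carbon monoxide from a furan-2,3-dione to an alpha-oxoketene.

The single change between the two structures is the group on C1: the 4-fluorophenyl member carries a 4-fluorophenyl ring there, bonded through a ring carbon, and the acetyl(methyl)amino member carries an acetyl(methyl)amino group, bonded through its nitrogen. The rest of the two reactants is identical. Each reactant is a five-membered ring with one oxygen among its atoms. Reading round that ring from the changed position: C1 is double-bonded to C4, C4 bears a chlorine, C10 is a ketone carbon with O8, C3 is the ester carbonyl carbon with O7, and O6 links back to C1. In both members two bonds break, O6-C3 and C3-C10, and no new bond forms between atoms that were apart. Those two breaks free C3 with its O7. The ring opens into a chain, in which O6-C1 rises to a double bond, C4-C1 drops to a single bond and C10-C4 rises to a double bond; in the freed fragment, C3-O7 rises to a triple bond. The changed group keeps its bond to C1. C1 stands at neither end of a breaking bond; it is bonded to O6, which is one end of O6-C3, and its bonds within the ring change order. The products are carbon monoxide, made of C3 and O7, and the alpha-oxoketene, where C1 is a carbonyl carbon holding O6 and the changed group, C4 holds the chlorine, and C10 with O8 forms the ketene end.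

No lower barrier is named where the two lie within 1.0 kcal/mol; all barriers here are electronic energies from one level, B3LYP-D3(BJ)/def2-SVP; either member's barrier starts from the reactant at its lowest located minimum; the energies in both media rest on the geometries optimised in the gas phase. The 4-fluorophenyl member comes to a barrier of 35.4 kcal/mol in the gas phase, the acetyl(methyl)amino member to one of 28.3 kcal/mol: the acetyl(methyl)amino member has the lower one, by 7.1 kcal/mol. For the 4-fluorophenyl member the barrier in a conductor-like polarizable continuum model of acetonitrile is 38.4 kcal/mol, for the acetyl(methyl)amino member it is 31.9 kcal/mol; the gap is 6.5 kcal/mol, and the lower barrier is the acetyl(methyl)amino member's. With the change of medium the 4-fluorophenyl member's barrier moves by +3.0 kcal/mol and the acetyl(methyl)amino member's by +3.6 kcal/mol: the gap (the acetyl(methyl)amino member's barrier less the 4-fluorophenyl member's) goes from -7.1 kcal/mol to -6.5 kcal/mol and so moves by 0.6 kcal/mol. Taking the counted pairs of the class together, 345 pairs of 238 reactions, the same change of medium moves a barrier by 3.0 kcal/mol in the median and a pair's gap by 0.4 kcal/mol, sizes without sign; eight of ten gaps move by 0.9 kcal/mol or less; where the gap is called in the gas phase, in 196 pairs, the order holds in the conductor-like model of acetonitrile in 183, turns in none and is too close to call in 13; this pair is among those counted. When a further pair of the class is taken up, take the gap in the gas phase as the estimate of the gap in the conductor-like model of acetonitrile, usually to within 0.9 kcal/mol; against a gap's 0.4 kcal/mol, a barrier's own median move is 3.0 kcal/mol: twice as much or more; these numbers leave aside how near the continuum model comes to the truth. This pair's gap moves by 0.6 kcal/mol, within the 0.9 kcal/mol that eight of ten keep; the pair's order holds: the acetyl(methyl)amino member has the lower barrier in the gas phase and in the conductor-like model of acetonitrile.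

How often such an estimate holds was counted on some computed cases of the class; for further cases it may hold less often.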